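Read from left to right, `C/[N+:6]([CH2-:1])=[CH:2]/C.CO[CH:8]=[CH2:9]>>CO[C@@H:8]1[C@H:2](C)[N:6](C)[CH2:1][CH2:9]1` brings two small molecules together. On the ylide, C2 carries a methyl group and N6 carries a methyl group, while C1 is a bare methylene end. The two carbon ends of the ylide stand on either side of N6. On the alkene, C8 carries the methoxy group and C9 is a methylene end. Two bonds form, C2-C8 and C1-C9, so a five-membered ring closes through N6. C8-C9 drops to a single bond, and C2-N6 drops to a single bond.

As drawn, from left to right, this step is a 1,3-dipolar cycloaddition of an azomethine ylide to an alkene.

The forecaster reasoned that both partners were electron-rich. It reasoned that the highest occupied orbital of the ylide would meet the lowest unoccupied orbital of the ether. The forecaster thought that orbital was not especially low. It expected that mismatch to keep the barrier from being tiny. The forecaster pictured the alkene double bond and the delocalised ylide system giving way to two strong single bonds. It expected the loss of charge separation in a neutral saturated ring to make the step strongly exothermic.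

How high, then, is the climb? For the numbers that follow, here the level is ωB97M-V/def2-TZVP//B3LYP-D3(BJ)/def2-SVP in the gas phase, energies are told in electronic energy and a barrier is measured from the separated molecules, save where something else is named. The calculation places the saddle point at a 5.4 kcal/mol barrier at ωB97M-V/def2-TZVP//B3LYP-D3(BJ)/def2-SVP in the gas phase, in electronic energy, above the separated molecules. Concerning the height of this climb, the blind forecast of 11.0 kcal/mol for the barrier in electronic energy above the separated molecules at ωB97M-V/def2-TZVP//B3LYP-D3(BJ)/def2-SVP in the gas phase lies 5.6 kcal/mol over the calculated value.

The same saddle point can now be followed through the kinds of energy. The first correction brings a 7.3 kcal/mol barrier at ωB97M-V/def2-TZVP//B3LYP-D3(BJ)/def2-SVP in the gas phase, in electronic energy with zero-point energy, above the separated molecules. The enthalpy of activation is the enthalpy difference between the saddle point and its starting point, which includes thermal motion and the pressure-volume term alongside the zero-point energy. For this step the calculation arrives at a 6.4 kcal/mol barrier at ωB97M-V/def2-TZVP//B3LYP-D3(BJ)/def2-SVP in the gas phase, in enthalpy, above the separated molecules. The next entry in the sequence is a 20.3 kcal/mol barrier at ωB97M-V/def2-TZVP//B3LYP-D3(BJ)/def2-SVP in the gas phase, in free energy (harmonic, 1 atm), above the separated molecules. A separate treatment of the low modes gives a 20.4 kcal/mol barrier at ωB97M-V/def2-TZVP//B3LYP-D3(BJ)/def2-SVP in the gas phase, in free energy (low modes after Grimme, 1 atm), above the separated molecules. A change of standard state then leads to an 18.5 kcal/mol barrier at ωB97M-V/def2-TZVP//B3LYP-D3(BJ)/def2-SVP in the gas phase, in free energy (low modes after Grimme, 1 M), above the separated molecules.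

From where is the climb counted? The two partners also form a complex at the reactant end of the path, and this minimum serves as a starting point of its own. Counted from there, the saddle point stands at a 7.7 kcal/mol barrier at ωB97M-V/def2-TZVP//B3LYP-D3(BJ)/def2-SVP in the gas phase, in electronic energy, above the complex of the two partners. The companion figure for the same starting point is a 10.6 kcal/mol barrier at ωB97M-V/def2-TZVP//B3LYP-D3(BJ)/def2-SVP in the gas phase, in free energy (low modes after Grimme, 1 atm), above the complex of the two partners.

The path finishes in the ring. The step has a reaction energy of -63.5 kcal/mol at ωB97M-V/def2-TZVP//B3LYP-D3(BJ)/def2-SVP in the gas phase, in electronic energy, between the minima at the two ends of the path. The geometry method gives a reaction energy of -57.7 kcal/mol at B3LYP-D3(BJ)/def2-SVP in the gas phase, in electronic energy, between the minima at the two ends of the path. The free partners and the ring have a reaction energy of -67.2 kcal/mol at ωB97M-V/def2-TZVP//B3LYP-D3(BJ)/def2-SVP in the gas phase, in electronic energy, between the separate, relaxed molecules of the two sides. The blind forecast of -46.0 kcal/mol for the reaction energy in electronic energy between the separate, relaxed molecules of the two sides at ωB97M-V/def2-TZVP//B3LYP-D3(BJ)/def2-SVP in the gas phase lies 21.2 kcal/mol over the calculated value.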